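You start with what sits on the two ring carbons in this drawing: `COC(OC)[C@H:6]1[O:2][O:3][O:5][CH2:1]1>>[O+:5]([O-:3])=[CH2:1].COC(OC)[CH:6]=[O:2]`. As drawn, from left to right, this step is a cycloreversion of a primary ozonide to a carbonyl oxide and a carbonyl compound. What do those carbons carry? C6, drawn as a stereocentre, carries one hydrogen and a dimethoxymethyl group, and C1 is a methylene end with two hydrogens. The reactant is a five-membered ring of two carbons and three oxygens in a row: going round it you meet C6, O2, O3, O5 and C1, and C1 is bonded to C6. Which bonds change? Two bonds break, C1-C6 and O3-O2, and the one ring becomes two separate molecules. What is new in them? In the carbonyl oxide, C1-O5 rises to a double bond, O5 bears a formal positive charge, and O3 is a terminal oxygen with a formal negative charge. In the carbonyl compound, O2-C6 rises to a double bond, and C6 now bears that oxygen, its hydrogen and the dimethoxymethyl group. Geometries from B3LYP-D3(BJ)/def2-SVP; on them electronic energies in the gas phase, barriers from the reactant at its lowest located minimum. The barrier of this step: 17.1 kcal/mol at B3LYP-D3(BJ)/def2-SVP; 16.9 kcal/mol at B3LYP-D3(BJ)/def2-TZVP; the move, -0.2 kcal/mol. Its class, 31 steps computed alike, has a median of +0.5 kcal/mol for that change, with eight of ten from -0.2 kcal/mol to +1.3 kcal/mol: this step lies at the lower edge of that span. In the median the class hardly moves, by +0.5 kcal/mol: what matters is the allowance; what carries over to a next step computed alike is the barrier at B3LYP-D3(BJ)/def2-SVP plus the class's median, with an allowance of 0.8 kcal/mol, as an estimate of the barrier at B3LYP-D3(BJ)/def2-TZVP: in the class itself that held for eight of ten or more of the steps. Left as it stands, this step's 17.1 kcal/mol at B3LYP-D3(BJ)/def2-SVP lies 0.2 kcal/mol from its barrier at B3LYP-D3(BJ)/def2-TZVP; the class's median added gives a sum of 17.6 kcal/mol, 0.7 kcal/mol away: within the allowance; on this step the median added makes the miss larger, not smaller. The 31 steps counted include this step.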